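The bonds to be made can be read off `CC(=O)/[CH:6]=[N+:3](/C)[O-:9].c1cncc([C:7]#[CH:1])c1>>CC(=O)[C@H:6]1[N:3](C)[O:9][CH:1]=[C:7]1c1cccnc1`: C6-C7 and O9-C1 form. The drawing shows no bond breaking outright. C6-N3 drops to a single bond, and C7-C1 goes from a triple to a double bond. C6, N3, O9, C1 and C7 close a ring of five atoms, with the carbonyl group staying on C6 and the pyridine ring staying on C7.

The step drawn here, read from left to right, is a 1,3-dipolar cycloaddition of a nitrone to an alkyne.

How high is the barrier of this step? And how many numbers can one saddle point carry, once the kind of energy and the starting point of the count are open?

A first number needs a convention. Unless something else is named, barriers are counted from the separated molecules and given in electronic energy, in the gas phase, at ωB97M-V/def2-TZVP//B3LYP-D3(BJ)/def2-SVP. The calculation finds a barrier of 12.4 kcal/mol in electronic energy above the separated molecules at ωB97M-V/def2-TZVP//B3LYP-D3(BJ)/def2-SVP in the gas phase. In the transition state the reacting atoms form a ring of five atoms, and the carbonyl group on C6 is s-trans, its oxygen on the side of its bond to C6 away from the double bond C6-N3.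

What does each further kind of energy do to this barrier? The zero-point energy enters next. With that term the count stands at a barrier of 13.2 kcal/mol in electronic energy with zero-point energy above the separated molecules at ωB97M-V/def2-TZVP//B3LYP-D3(BJ)/def2-SVP in the gas phase. At B3LYP-D3(BJ)/def2-SVP in the gas phase, electronic energy with zero-point energy in place of electronic energy moves the barrier, counted from the separated molecules, by 0.8 kcal/mol: the two values count as about the same.

The enthalpy of activation is the heat taken up at constant pressure in going from the starting molecules to the saddle point. For this saddle point the calculation arrives at a barrier of 12.8 kcal/mol in enthalpy above the separated molecules at ωB97M-V/def2-TZVP//B3LYP-D3(BJ)/def2-SVP in the gas phase. At B3LYP-D3(BJ)/def2-SVP in the gas phase, enthalpy in place of electronic energy moves the barrier, counted from the separated molecules, by 0.4 kcal/mol: the two values count as about the same.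

What does free energy make of the same saddle point? With harmonic vibrations the count comes to a barrier of 26.1 kcal/mol in free energy (harmonic, 1 atm) above the separated molecules at ωB97M-V/def2-TZVP//B3LYP-D3(BJ)/def2-SVP in the gas phase. At B3LYP-D3(BJ)/def2-SVP in the gas phase, free energy (harmonic, 1 atm) in place of electronic energy raises the barrier, counted from the separated molecules, by 13.7 kcal/mol. The treatment of the low modes after Grimme leads to a barrier of 27.0 kcal/mol in free energy (low modes after Grimme, 1 atm) above the separated molecules at ωB97M-V/def2-TZVP//B3LYP-D3(BJ)/def2-SVP in the gas phase.

What does the standard state do? Its change gives, for harmonic vibrations, a barrier of 24.2 kcal/mol in free energy (harmonic, 1 M) above the separated molecules at ωB97M-V/def2-TZVP//B3LYP-D3(BJ)/def2-SVP in the gas phase. For the low modes after Grimme the same change gives a barrier of 25.1 kcal/mol in free energy (low modes after Grimme, 1 M) above the separated molecules at ωB97M-V/def2-TZVP//B3LYP-D3(BJ)/def2-SVP in the gas phase.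

From where is the barrier counted? So far the zero has been the separated molecules. The two partners also form a complex, and the count can start there. From this zero the calculation finds a barrier of 19.3 kcal/mol in electronic energy above the complex of the two partners at ωB97M-V/def2-TZVP//B3LYP-D3(BJ)/def2-SVP in the gas phase. In free energy the same zero yields a barrier of 21.7 kcal/mol in free energy (harmonic, 1 M) above the complex of the two partners at ωB97M-V/def2-TZVP//B3LYP-D3(BJ)/def2-SVP in the gas phase.

How far apart do the two zeros lie? Counted from the complex of the two partners the barrier in electronic energy at B3LYP-D3(BJ)/def2-SVP in the gas phase is 9.3 kcal/mol higher than counted from the separated molecules. Keep basis-set superposition in mind: with a double-zeta basis, partners that sit close use each other's basis functions, so the complex and the saddle point both come out a few kcal/mol too low relative to the separated molecules.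

Where does the step lead?

The step shows a reaction energy of -39.3 kcal/mol in electronic energy between the minima at the two ends of the path at B3LYP-D3(BJ)/def2-SVP in the gas phase.

The path shows a reaction energy of -43.0 kcal/mol in electronic energy between the minima at the two ends of the path at ωB97M-V/def2-TZVP//B3LYP-D3(BJ)/def2-SVP in the gas phase.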